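`O=[N+]([O-])c1cccc([N:3]=[N+:6]=[N-:1])c1.NC(=O)[CH:7]=[CH2:2]>>NC(=O)[C@@H:7]1[N:1]=[N:6][N:3](c2cccc([N+](=O)[O-])c2)[CH2:2]1`

`C[N:3]=[N+:6]=[N-:1].NC(=O)[CH:7]=[CH2:2]>>C[N:3]1[N:6]=[N:1][C@H:7](C(N)=O)[CH2:2]1`

The two reactions drawn here belong to one class: read from left to right, each is a 1,3-dipolar cycloaddition of an azide to an alkene.

Both reactions share one alkene, acrylamide, in which C7 carries the primary amide group and C2 is the terminal methylene carbon of the C2-C7 double bond. Both also share the azide unit, a chain of three nitrogen atoms: N3 bears the substituent, N6 is the central atom with a formal positive charge, and N1 is the terminal atom with a formal negative charge. The two ends of the chain meet the two alkene carbons in the same way in each reaction: N3-C2 forms and N1-C7 forms, so two new bonds close a ring. None of the drawn bonds breaks. C2-C7 drops to a single bond, and N3-N6 drops to a single bond. The one group that is changed is the substituent on N3, an atom that gains a bond, so the group sits directly on a reacting atom. In the 3-nitrophenyl member this group is a benzene ring joined to N3 through one ring carbon, with a nitro group at the meta position, two ring bonds from that carbon. In the methyl member it is a methyl group. Each product holds a five-membered ring of N3, N6, N1, C7 and C2, with a double bond between N1 and N6. C7 keeps the primary amide group, C2 is a ring methylene, and N3 keeps the 3-nitrophenyl or the methyl group.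

Both members' barriers are counted from the separated molecules; no structure is optimised anew for the other kind of energy: geometries and harmonic frequencies are those of B3LYP-D3(BJ)/def2-SVP; the level B3LYP-D3(BJ)/def2-SVP and the gas phase apply to every barrier here; gaps of 1.0 kcal/mol or less are left uncalled; the free energies are for 298.15 K, each molecule taken as an ideal gas at 1 atm; the free energy, unlike the electronic energy, counts that two separate molecules give up free motion to reach one saddle point.

In electronic energy, the 3-nitrophenyl member has a barrier of 10.1 kcal/mol and the methyl member one of 9.0 kcal/mol: the methyl member has the lower barrier, by 1.1 kcal/mol.

In free energy one finds a barrier of 23.5 kcal/mol for the 3-nitrophenyl member and of 22.9 kcal/mol for the methyl member; with 0.6 kcal/mol between the two, the barriers are too close to call.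

The change from electronic energy to free energy moves the 3-nitrophenyl member's barrier by +13.4 kcal/mol and the methyl member's by +13.9 kcal/mol; the methyl member's barrier less the 3-nitrophenyl member's makes a gap of -1.1 kcal/mol before the change and of -0.6 kcal/mol after, a move of 0.5 kcal/mol.

With 490 pairs of 505 reactions of this class counted, a barrier's move has a median size of 13.8 kcal/mol, a gap's move one of 0.5 kcal/mol, and eight of ten gaps move by no more than 1.0 kcal/mol; the order that is called in electronic energy, in 278 pairs, stands in free energy in 222, is turned round in none and is too close to call in 56; this pair is one of those counted.

Should a further pair of this class come up, the gap in electronic energy stands for the gap in free energy, give or take 1.0 kcal/mol in eight cases of ten; a single barrier is another matter: its median move, 13.8 kcal/mol, is at least twice the gap's, 0.5 kcal/mol; the 1.0 kcal/mol comes from the spread of the gaps' moves and says nothing of the error of the harmonic treatment.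

Here the gap moves by 0.5 kcal/mol, which is within the allowance of 1.0 kcal/mol; the order of the two is called in electronic energy and too close to call in free energy.

How often such an estimate holds was counted on some computed cases of the class; for further cases it may hold less often.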